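`CCOC(=O)/[C:1]([CH:8]=[CH2:3])=[CH:5]/[CH:2]=[CH:11]\[CH3:10]>>CCOC(=O)[C:1](=[CH:8]/[CH3:3])/[CH:5]=[CH:2]\[CH:11]=[CH2:10]`

`Clc1cccc(/[C:1]([CH:8]=[CH2:3])=[CH:5]/[CH:2]=[CH:11]\[CH3:10])c1>>Clc1cccc([C:1](=[CH:8]/[CH3:3])/[CH:5]=[CH:2]\[CH:11]=[CH2:10])c1`

Each of the two reactions drawn here, read from left to right, is a [1,7]-sigmatropic hydrogen shift.

One change separates the two structures: the substituent on C1. The ethoxycarbonyl member has an ethyl ester there, joined to C1 through its carbonyl carbon. The 3-chlorophenyl member has a benzene ring there, with the chlorine meta to the ring carbon bonded to C1. Everything else is shared. Each molecule is an open-chain conjugated triene, its seven-carbon chain running C3, C8, C1, C5, C2, C11, C10. The double bonds are C8-C3, C5-C1 and C11-C2; C3 is a methylene end, and C10 is a methyl end carrying H10.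

In both reactions the H10-C3 bond forms and the H10-C10 bond breaks. Along the chain, C8-C3, C5-C1 and C11-C2 each drop to a single bond, and C10-C11, C2-C5 and C1-C8 each rise to a double bond. The substituent stands on an inner atom of the chain. C1 gains and loses no bond to hydrogen; it sits next to C8, which is bonded to C3, and C5, C2 and C11 lie between it and C10. The products are trienes on the same chain, with C3 as the methyl end, C10 as the methylene end and the substituent on C1.

The kind of energy and the level stay the same throughout: electronic energy, at B3LYP-D3(BJ)/def2-SVP; which barrier is the lower is said only for gaps over 1.0 kcal/mol; both media use one set of geometries, optimised in the gas phase; a barrier means, for both members, the height above the reactant at its lowest located minimum.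

In the gas phase the barrier is 20.7 kcal/mol for the ethoxycarbonyl member and 21.8 kcal/mol for the 3-chlorophenyl member, a gap of 1.1 kcal/mol with the ethoxycarbonyl member as the lower.

The ethoxycarbonyl member comes to a barrier of 20.9 kcal/mol in a conductor-like polarizable continuum model of toluene, the 3-chlorophenyl member to one of 22.0 kcal/mol: the two lie 1.1 kcal/mol apart, and the ethoxycarbonyl member has the lower barrier.

Going from the gas phase to the conductor-like model of toluene, the barrier of the ethoxycarbonyl member moves by +0.2 kcal/mol, that of the 3-chlorophenyl member by +0.2 kcal/mol; the gap, the 3-chlorophenyl member's barrier less the ethoxycarbonyl member's, stays at +1.1 kcal/mol: unchanged to the tenth.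

Among 164 counted pairs that 66 reactions of the class form, 0.3 kcal/mol is the median size of a barrier's move and 0.1 kcal/mol that of a gap's; eight of ten gaps move by 0.3 kcal/mol or less; where the gap is called in the gas phase, in 102 pairs, the order holds in the conductor-like model of toluene in 98, turns in none and is too close to call in 4; this pair is among those counted.

Turning to a further pair of the class, take the gap in the gas phase as the estimate of the gap in the conductor-like model of toluene, usually to within 0.3 kcal/mol; the barriers themselves move at least twice as far: 0.3 kcal/mol in the median against 0.1 kcal/mol; these numbers leave aside how near the continuum model comes to the truth.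

This pair's own move of the gap, 0.0 kcal/mol, lies within the 0.3 kcal/mol that covers eight cases of ten; the pair's order holds: the ethoxycarbonyl member has the lower barrier in the gas phase and in the conductor-like model of toluene.

How often such an estimate holds was counted on some computed cases of the class; for further cases it may hold less often.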